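On the board we have `FC(F)[CH2:6][OH:1].COc1cccc([C:4](C(F)(F)F)=[O:8])c1>>FC(F)[CH:6]=[O:1].COc1cccc([C@@H:4](C(F)(F)F)[OH:8])c1`, and we look at the groups around the reacting atoms. C6 carries the hydroxyl oxygen O1, the hydrogen H6, one further hydrogen and a difluoromethyl group. C4 carries the carbonyl oxygen O8, a trifluoromethyl group and a ring bearing a methoxy group.

The step drawn here, read from left to right, is an uncatalysed transfer of two hydrogens from an alcohol to a carbonyl group.

We read the changes straight off the drawing: H6-C6 breaks and H6-C4 forms, while O1-H1 breaks and H1-O8 forms. Alongside, C6-O1 rises to a double bond and C4-O8 drops to a single bond.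

From the structures one would expect the trifluoromethyl group on C4 to pull charge from the carbonyl and make delivery of H6 cheaper. The difluoromethyl group on C6 should make H6 costlier to release. The methoxy-bearing ring should offset part of the acceptor's activation by conjugating with the carbonyl. The forecaster reasoned that a cyclic transfer with no metal in the gas phase would be costly. It reasoned that going from primary alcohol and ketone to aldehyde and secondary alcohol would normally cost energy. It expected the trifluoromethyl carbinol to be stable enough to make the step run downhill.

Now we need a convention on the board: unless the sentence names something else, read every energy as electronic energy at ωB97M-V/def2-TZVP on geometries from B3LYP-D3(BJ)/def2-SVP in the gas phase and every barrier as measured from the separated molecules. The saddle point then stands at a barrier of 32.9 kcal/mol above the separated molecules, in electronic energy at ωB97M-V/def2-TZVP//B3LYP-D3(BJ)/def2-SVP in the gas phase. On the height of this saddle, the blind forecast of 32.0 kcal/mol for the barrier in electronic energy above the separated molecules at ωB97M-V/def2-TZVP//B3LYP-D3(BJ)/def2-SVP in the gas phase turned out 0.9 kcal/mol too low, which counts as a hit.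

Now we go through the kinds of energy. Zero-point energy is the vibrational energy that a molecule keeps even at absolute zero. With that term in place we have a barrier of 29.3 kcal/mol above the separated molecules, in electronic energy with zero-point energy at ωB97M-V/def2-TZVP//B3LYP-D3(BJ)/def2-SVP in the gas phase. Enthalpy comes next, at a barrier of 28.8 kcal/mol above the separated molecules, in enthalpy at ωB97M-V/def2-TZVP//B3LYP-D3(BJ)/def2-SVP in the gas phase. For free energy the calculation places a barrier of 41.9 kcal/mol above the separated molecules, in free energy (harmonic, 1 atm) at ωB97M-V/def2-TZVP//B3LYP-D3(BJ)/def2-SVP in the gas phase. With the low modes treated after Grimme we write a barrier of 43.3 kcal/mol above the separated molecules, in free energy (low modes after Grimme, 1 atm) at ωB97M-V/def2-TZVP//B3LYP-D3(BJ)/def2-SVP in the gas phase. Moving the standard state, the harmonic treatment stands at a barrier of 40.0 kcal/mol above the separated molecules, in free energy (harmonic, 1 M) at ωB97M-V/def2-TZVP//B3LYP-D3(BJ)/def2-SVP in the gas phase. The Grimme treatment at that standard state comes to a barrier of 41.4 kcal/mol above the separated molecules, in free energy (low modes after Grimme, 1 M) at ωB97M-V/def2-TZVP//B3LYP-D3(BJ)/def2-SVP in the gas phase.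

So far we have counted from the separated molecules. The other zero is the complex of the two partners. Counting from there, we write a barrier of 40.4 kcal/mol above the complex of the two partners, in electronic energy at ωB97M-V/def2-TZVP//B3LYP-D3(BJ)/def2-SVP in the gas phase. The same zero in free energy carries a barrier of 37.1 kcal/mol above the complex of the two partners, in free energy (low modes after Grimme, 1 M) at ωB97M-V/def2-TZVP//B3LYP-D3(BJ)/def2-SVP in the gas phase.

We turn now to the geometry calculation for the gap between the two zeros. Counted from the complex of the two partners the barrier in electronic energy at B3LYP-D3(BJ)/def2-SVP in the gas phase is 12.5 kcal/mol higher than counted from the separated molecules. Keep basis-set superposition in mind: with a double-zeta basis, partners that sit close use each other's basis functions, so the complex and the saddle point both come out a few kcal/mol too low relative to the separated molecules.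

Last, we ask where the step leads. The step ends with a 5.2 kcal/mol reaction energy between the separate, relaxed molecules of the two sides, in electronic energy at ωB97M-V/def2-TZVP//B3LYP-D3(BJ)/def2-SVP in the gas phase. The blind forecast of -4.0 kcal/mol for the reaction energy in electronic energy between the separate, relaxed molecules of the two sides at ωB97M-V/def2-TZVP//B3LYP-D3(BJ)/def2-SVP in the gas phase turned out 9.2 kcal/mol too low. The geometry calculation has a 10.7 kcal/mol reaction energy between the minima at the two ends of the path, in electronic energy at B3LYP-D3(BJ)/def2-SVP in the gas phase. The path itself has a 7.6 kcal/mol reaction energy between the minima at the two ends of the path, in electronic energy at ωB97M-V/def2-TZVP//B3LYP-D3(BJ)/def2-SVP in the gas phase.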